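I start where the forecaster started. It saw the drawn structures and the bonds that change. It saw no number from the calculation. So I look at the same drawing.

`C[S@@:9]([CH2:3][C:1](Cl)=[CH2:2])=[N:6]C(=O)c1ccc(C(F)(F)F)cc1>>C[S:9][N:6](C(=O)c1ccc(C(F)(F)F)cc1)[CH2:2][C:1](Cl)=[CH2:3]`

As drawn, from left to right, this step is a [2,3] rearrangement of an allyl sulfilimine to an N-allyl sulfenamide.

I read the left side. S9 carries a methyl group and a three-carbon chain through C3. S9 also has a double bond to N6. N6 bears an acyl group, and the aryl ring of that acyl group holds a trifluoromethyl group. Chlorine sits on C1, the middle carbon of the chain, and C1 is double-bonded to C2.

Now the right side. C3-S9 breaks. C2-N6 forms. C1-C3 rises to a double bond. C2-C1 drops to a single bond. Sulfur and nitrogen stay bonded, but N6-S9 drops to a single bond.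

Next I follow the forecaster's thinking. The forecaster reasoned that no charged intermediate would need to form. It argued that the acyl group would drain electron density from N6. It reasoned that N6 would then be a weaker nucleophile toward C2 and that this would raise the barrier somewhat. The forecaster thought that the chlorine on C1 would slightly weaken C3-S9 by polarization. It reasoned that large, soft sulfur would let that bond stretch easily. The forecaster judged that the product would be considerably more stable than the reactant. It concluded that a downhill step should have its transition state on the early side. It expected C3-S9 to be only partly stretched. It expected C2-N6 to be still long. It guessed one figure for the barrier and one length for each of these two bonds.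

Now I leave the drawing and turn to the calculation. Unless something else is named, an energy here is an electronic energy at PBE0-D3(BJ)/def2-SVP on geometries from B3LYP-D3(BJ)/def2-SVP in the gas phase and a barrier is counted from the minimum at the reactant end of the path.

How high is the climb? The calculation gives a barrier of 21.0 kcal/mol at PBE0-D3(BJ)/def2-SVP//B3LYP-D3(BJ)/def2-SVP in the gas phase, in electronic energy, above the minimum at the reactant end of the path. The blind forecast of 19.0 kcal/mol for the barrier in electronic energy above the minimum at the reactant end of the path at PBE0-D3(BJ)/def2-SVP//B3LYP-D3(BJ)/def2-SVP in the gas phase lies 2.0 kcal/mol under the calculated value and counts as a hit.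

The overall energy change comes next. Between the two ends, I get a -19.6 kcal/mol reaction energy at PBE0-D3(BJ)/def2-SVP//B3LYP-D3(BJ)/def2-SVP in the gas phase, in electronic energy, between the minima at the two ends of the path.

I go to the breaking bond. It starts as C3-S9 at 1.88 Å at the reactant end of the path. The optimised structure then has C3-S9 at 2.42 Å at the transition state. The forecast of 2.30 Å for C3-S9 is 0.12 Å shorter than the calculated value and counts as a hit.

Now the forming bond. The same saddle geometry has C2-N6 at 2.33 Å. The forecast of 2.15 Å for C2-N6 is 0.18 Å shorter than the calculated value. It ends as C2-N6 at 1.46 Å at the product end of the path.

How far have the bonds come? By bond order is meant the Wiberg bond order in the IAO basis, by charge the IAO charge, at B3LYP-D3(BJ)/def2-SVP. I write down a bond order of 0.40 for C3-S9 at the transition state, beside a bond order of 0.25 for C2-N6. C3-S9 stands at 52% of its change in bond order. C2-N6 stands at 25% of its change in bond order. At the transition state, C2-N6 is less advanced than C3-S9. Along the path C3-S9 changes before C2-N6.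

I check the carbon frame too. There I find a bond order of 1.39 for C1-C3 at the transition state, beside a bond order of 1.52 for C2-C1.

Then the sulfur atom. It carries 0.86 e on S9 at the reactant end of the path, then 0.59 e on S9 at the transition state.

Now the shape of the whole path. The path runs in one stage. The two forming and breaking bonds have made 39% of their change in bond order on average at the transition state. The blind forecast that the transition state would be early holds: this is an early transition state. The def2-SVP basis is too small for the bonds of oxidised sulfur. With the geometries unchanged, a better level, ωB97M-V/def2-TZVP, gives this step a barrier of 28.0 kcal/mol and a reaction energy of -12.8 kcal/mol.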